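Before anything moves, look at what sits on the reacting atoms in `C=C[C:8]([CH:7]=[CH2:3])=[O:2].C1C[CH:6]=[CH:1]O1>>C=C[C:8]1=[CH:7][CH2:3][C@H:1]2OCC[C@H:6]2[O:2]1`.

On the left stands divinyl ketone, `C=C[C:8](=[O:2])[CH:7]=[CH2:3]`. Its carbonyl carbon C8 carries the oxygen O2 and two vinyl groups. One of these vinyl groups takes part: C7, bonded to C8 and carrying one hydrogen, and its terminal methylene carbon C3, which carries two hydrogens. The other vinyl group stays on C8 from start to finish. The partner is dihydrofuran, `[CH:6]1=[CH:1]OCC1`, a five-membered ring with one oxygen and one carbon-carbon double bond, between C1 and C6. C1 carries the ring oxygen and one hydrogen. C6 carries a ring methylene group and one hydrogen. The two ends of this double bond therefore differ as drawn: one is bonded to oxygen, the other to carbon.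

As drawn, from left to right, this step is a hetero-Diels-Alder reaction of a heterodiene with an alkene.

Four atoms of the ketone react, O2, C8, C7 and C3, and two of the dihydrofuran, C1 and C6. Two bonds form. C3-C1 joins the terminal methylene carbon to the ring carbon that bears oxygen, and O2-C6 joins the carbonyl oxygen to the ring carbon that bears the methylene group. C7-C8 rises to a double bond. C3-C7 drops to a single bond, C8-O2 drops to a single bond, and C1-C6 drops to a single bond.

The product is `C=C[C:8]1=[CH:7][CH2:3][C@H:1]2OCC[C@H:6]2[O:2]1`. A new ring runs through O2, C8, C7, C3, C1 and C6, and it shares C1 and C6 with the five-membered ring of the dihydrofuran. C8 now carries O2, the untouched vinyl group and its double bond to C7. C3 is a ring methylene group between C7 and C1. C1 and C6 are neighbouring stereocentres as drawn, each with one hydrogen and each bonded to an oxygen: C1 to the oxygen of the old ring, C6 to O2.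

At the saddle point the reacting atoms form a ring of six atoms, and the shape is exo. How far have C3-C1 and O2-C6 come at that point?

How far a bond has come means the share that it has made of its change in Wiberg bond order between the path's two ends; energies are electronic, at B3LYP-D3(BJ)/def2-SVP, in the gas phase, counted from the complex of the two partners. 24.2 kcal/mol up to the saddle point, -22.7 kcal/mol from end to end of the path. At the saddle point C3-C1 measures 2.10 Å (bond order 0.42) and O2-C6 measures 2.09 Å (bond order 0.33). There the two forming bonds have come 39% of their way on the mean; in its class, 165 steps computed alike, the median is 35% and eight of ten lie between 28% and 42%: this step lies inside that span. These steps split at their median reaction energy, -29.0 kcal/mol: the more downhill half has its saddle points at a median of 30%, the other half at 39%: in this class the bonds have come less far at the saddle points of the more downhill steps; this step is of the less downhill half. Its class beside two others computed alike, in the order of their median reaction energies; each gives that median and the median of how far the bonds have come at the saddle points: 120 steps of the kind a 1,3-dipolar cycloaddition of an azomethine imine to an alkene: -37.5 kcal/mol, 31%; this step's own class, 165 steps: -29.0 kcal/mol, 35%; 210 steps of the kind an electrocyclic ring opening of a cyclobutene: -9.5 kcal/mol, 45%. In 63 of every 100 steps of this step's class the bond that stands in C3-C1's place is further along at the saddle point than the one in O2-C6's, in 0 the other way round; in 37 the two are level or no call can be made; for this step no call can be made.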